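`Brc1ccc([C:2]#[N+:8][S-:9])cc1.CC(C)(C)[C:6]#[CH:3]`

Take the drawing with me. Two bonds have to be made here, C2-C3 and S9-C6, and the drawing shows none that has to be broken outright. Here is the reaction as drawn: `Brc1ccc([C:2]#[N+:8][S-:9])cc1.CC(C)(C)[C:6]#[CH:3]>>CC(C)(C)[c:6]1[s:9][n:8][c:2](-c2ccc(Br)cc2)[cH:3]1`. As drawn, from left to right, this step is a 1,3-dipolar cycloaddition of a nitrile sulfide to an alkyne.

Now read the left-hand partner with care. C2 carries the bromophenyl ring and is triply bonded to N8; N8 carries a positive formal charge and is bonded to S9, which carries a negative one. So you have a chain of three atoms, C2, N8 and S9, and its two ends are the atoms that take on new bonds. In the other partner, C6 carries the tert-butyl group, C3 carries the hydrogen, and the two are triply bonded to each other. The drawing joins C2 to C3 and S9 to C6. Walk round the new ring and you pass S9, N8, C2, C3 and C6, and then you come back to S9. The ring of the drawn product has five atoms, and no atom of either partner is lost. Both triple bonds of the drawing, C2-N8 and C3-C6, end up inside that ring, and the formal charges on N8 and S9 are gone. Keep those labels at hand for the walk along the path.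

Two things to fix for everything that comes now: the level is B3LYP-D3(BJ)/def2-SVP in the gas phase and the energies are given in electronic energy, unless something else is named; a barrier is counted from the complex of the two partners. The bond orders are of Wiberg's kind, in the IAO basis and the charges are IAO charges.

Put your eye on C2, C3, S9 and C6. 1% into the stretch of the path in which the bonds change, the electronic energy at B3LYP-D3(BJ)/def2-SVP in the gas phase stands at 10.8 kcal/mol above the complex of the two partners; C2-C3 is 2.56 Å long (bond order 0.07), S9-C6 is 3.10 Å long (0.06). Where does the transition state lie? The transition state lies at 20% of the stretch of the path in which the bonds change. Judged by how far the bond changes have come, the transition state is early. How high is the climb to it? The calculation gives a barrier of 14.1 kcal/mol in electronic energy above the complex of the two partners at B3LYP-D3(BJ)/def2-SVP in the gas phase. Beside it stands a barrier of 17.1 kcal/mol in electronic energy above the complex of the two partners at ωB97M-V/def2-TZVP//B3LYP-D3(BJ)/def2-SVP in the gas phase. Along the path the bonds change in one stage.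

Now take the same four atoms, C2, C3, S9 and C6, past the transition state. 76% into the stretch of the path in which the bonds change, the electronic energy at B3LYP-D3(BJ)/def2-SVP in the gas phase stands at 37.6 kcal/mol below the complex of the two partners; C2-C3 is 1.51 Å long (bond order 1.09), S9-C6 is 2.23 Å long (0.88). The point at 76% of that stretch is not the path's end: its energy stands 36.3 kcal/mol above the minimum at the product end of the path. The path has a reaction energy of -73.9 kcal/mol in electronic energy between the minima at the two ends of the path at B3LYP-D3(BJ)/def2-SVP in the gas phase.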